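I start with the two molecules as drawn. The diene is `F[C:7]([CH:8]=[CH2:3])=[CH2:9]`: fluorine sits on C7, an inner carbon, and both ends, C3 and C9, are plain methylene groups. The partner is `CC/[CH:4]=[CH:1]/C=O`: C1 carries the aldehyde group, C4 carries an ethyl group. The product `CC[C@H:4]1[CH2:9][C:7](F)=[CH:8][CH2:3][C@@H:1]1C=O` holds a six-membered ring. Two new bonds do the work. C3-C1 forms and C9-C4 forms. C8-C7 rises to a double bond. C3-C8, C7-C9 and C1-C4 each drop to a single bond. At the saddle point the reacting atoms form a ring of six atoms, endo, with the diene s-cis.

How high is the barrier? Which energy do I mean, and counted from where? I fix a convention before anything else: the level is ωB97M-V/def2-TZVP//B3LYP-D3(BJ)/def2-SVP in the gas phase and the energies are given in electronic energy, unless something else is named; a barrier is counted from the separated molecules. On that footing the calculation finds a 20.2 kcal/mol barrier in electronic energy above the separated molecules at ωB97M-V/def2-TZVP//B3LYP-D3(BJ)/def2-SVP in the gas phase.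

Now I walk through the kinds of energy. Zero-point energy is the vibrational energy that a molecule keeps even in its lowest state. With it included I get a 21.9 kcal/mol barrier in electronic energy with zero-point energy above the separated molecules at ωB97M-V/def2-TZVP//B3LYP-D3(BJ)/def2-SVP in the gas phase. Next stop, enthalpy: the computed value is a 21.1 kcal/mol barrier in enthalpy above the separated molecules at ωB97M-V/def2-TZVP//B3LYP-D3(BJ)/def2-SVP in the gas phase. Then free energy, where the same saddle point shows a 35.1 kcal/mol barrier in free energy (harmonic, 1 atm) above the separated molecules at ωB97M-V/def2-TZVP//B3LYP-D3(BJ)/def2-SVP in the gas phase. What does the treatment of the low modes do to it? That version is a 35.7 kcal/mol barrier in free energy (low modes after Grimme, 1 atm) above the separated molecules at ωB97M-V/def2-TZVP//B3LYP-D3(BJ)/def2-SVP in the gas phase. And the standard state? Changing it leaves me with a 33.8 kcal/mol barrier in free energy (low modes after Grimme, 1 M) above the separated molecules at ωB97M-V/def2-TZVP//B3LYP-D3(BJ)/def2-SVP in the gas phase.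

Now the other question: where do I start counting? I move the starting point and look at the same saddle point again. The climb is then an 18.6 kcal/mol barrier in electronic energy above the complex of the two partners at ωB97M-V/def2-TZVP//B3LYP-D3(BJ)/def2-SVP in the gas phase. With the low modes treated again, the optimised structures yield a 22.3 kcal/mol barrier in free energy (low modes after Grimme, 1 atm) above the complex of the two partners at ωB97M-V/def2-TZVP//B3LYP-D3(BJ)/def2-SVP in the gas phase.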